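Which bonds change in the step `FC(F)(F)/[C:8](=[CH:6]/[C:5](c1ccccc1Cl)=[O:9])[O:4][SiH3:2]>>FC(F)(F)[C:8](/[CH:6]=[C:5](/c1ccccc1Cl)[O:9][SiH3:2])=[O:4]`, how high is its barrier, and what allowance belongs to a next step of its class?

As drawn, the reactant `[O:9]=[C:5](/[CH:6]=[C:8](\[O:4][SiH3:2])C(F)(F)F)c1ccccc1Cl` has a trifluoromethyl group on C8 and a phenyl ring on C5, and this ring bears chlorine at the position ortho to C5. Between these two carbons stands C6, which carries one hydrogen.

As drawn, from left to right, this step is a 1,5-shift of a silyl group between the two oxygens of a silyl enol ether of a 1,3-dicarbonyl compound.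

In the reactant, C8 bears O4, and O4 bears the silyl group, whose silicon Si2 carries three hydrogens. C8 is joined to C6 by a double bond, and across this double bond O4 and C5 are drawn cis. C5 is a ketone carbon: it is double-bonded to O9 and single-bonded to C6. O9 bears nothing beyond C5. The two oxygens are thus linked through a chain of three carbons, O4, C8, C6, C5, O9, and Si2 stands at the O4 end of this chain.

The O9-Si2 bond forms and the O4-Si2 bond breaks. In the same step, C5-C6 rises to a double bond and C8-O4 rises to a double bond, while O9-C5 drops to a single bond and C6-C8 drops to a single bond. The trifluoromethyl group stays on C8, the chlorophenyl ring stays on C5, and C6 keeps its hydrogen.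

In the product `[O:4]=[C:8](/[CH:6]=[C:5](\[O:9][SiH3:2])c1ccccc1Cl)C(F)(F)F`, C8 is now the ketone carbon, and C5 now bears the silyl group through O9.

Counted from the reactant at its lowest located minimum: electronic energies, gas phase, geometries from B3LYP-D3(BJ)/def2-SVP throughout.

This step's barrier is 6.9 kcal/mol at B3LYP/def2-SVP and 6.7 kcal/mol at B3LYP-D3(BJ)/def2-SVP: it moves by -0.2 kcal/mol.

The class's own record, 96 steps computed alike: a median move of -0.3 kcal/mol, eight of ten from -0.8 kcal/mol to +0.4 kcal/mol: this step lies inside that span.

Between B3LYP/def2-SVP and B3LYP-D3(BJ)/def2-SVP the class's median move is small, -0.3 kcal/mol: on a next step of this class computed alike it is the allowance that counts: 0.7 kcal/mol around the barrier at B3LYP/def2-SVP with the median added, as in eight of ten or more of these steps.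

On this step itself 6.9 kcal/mol with the median added gives 6.6 kcal/mol, 0.1 kcal/mol from the 6.7 kcal/mol at B3LYP-D3(BJ)/def2-SVP: within that allowance; taken as it is, the barrier at B3LYP/def2-SVP misses that at B3LYP-D3(BJ)/def2-SVP by 0.2 kcal/mol; this step is one of the 96 steps counted.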